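Which bonds change in the step `C[C:5](C#N)=[N+:2]=[N-:8].CN(C)C(=O)[C:3]#[N:6]>>CN(C)C(=O)[C:3]1=[N:6][N:8]=[N:2][C@@:5]1(C)C#N`, at which atoms, and what margin does its barrier leave for a further step of the same class?

The ring of atoms in which the bonds change is, at the saddle point, a ring of five: C5, N2, N8, N6 and C3. The step drawn here, read from left to right, is a 1,3-dipolar cycloaddition of a diazo compound to a cyano group. The diazo compound is `C[C:5](C#N)=[N+:2]=[N-:8]`. Its carbon C5 carries a methyl group and a cyano group and stands in a double bond to N2, the middle nitrogen, which has the formal positive charge. N2 is doubly bonded in turn to the end nitrogen N8, which has the formal negative charge. The partner is `CN(C)C(=O)[C:3]#[N:6]`, whose cyano carbon C3 is triply bonded to N6 and attached to the carbonyl carbon of a dimethylamide group. Two bonds form: C5-C3 joins the diazo carbon to the cyano carbon, and N8-N6 joins the end nitrogen of the diazo group to the cyano nitrogen. C5-N2 drops to a single bond, and C3-N6 drops from a triple to a double bond. The product `CN(C)C(=O)[C:3]1=[N:6][N:8]=[N:2][C@@:5]1(C)C#N` is a five-membered ring with no formal charges. In it C5 is a stereocentre with four single bonds, to the methyl group, the cyano group, N2 and C3.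

One level throughout, B3LYP-D3(BJ)/def2-SVP, geometries and harmonic frequencies included; 298.15 K, ideal gases at 1 atm each; in this class two molecules meet at the saddle point; each barrier is taken from the separated molecules. From electronic to Gibbs free energy a barrier adds three changes: zero-point energy, thermal enthalpy, and entropy times minus the temperature. This step has an electronic barrier of 13.8 kcal/mol; in free energy it stands at 28.3 kcal/mol: a correction of +14.5 kcal/mol. The entropy term alone comes to +14.2 kcal/mol: at the saddle point two molecules move as one unit, and free motion has turned into vibration. The median of the corrections over 57 counted steps of this class is +14.0 kcal/mol; between +12.5 kcal/mol and +14.7 kcal/mol lie four of five; the step told here lies inside that range. An estimate for a further step of the class: its electronic barrier and 14.0 kcal/mol on top, give or take 1.5 kcal/mol; at least four counted steps in five bear that out. Here: 13.8 kcal/mol plus 14.0 kcal/mol makes 27.8 kcal/mol, against 28.3 kcal/mol computed: 0.5 kcal/mol apart, inside the margin.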